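On the left of `C1CCC([C@H:8]2O[CH2:9][CH:5]=[CH:2]2)C1>>C1CCC([c:8]2o[cH:9][cH:5][cH:2]2)C1.[H][H]`, C8 carries a cyclopentyl group, the ring oxygen, the hydrogen H8 and the alkene carbon C2. The step drawn here, read from left to right, is a loss of dihydrogen from a five-membered ring (a 1,4-elimination across the ring). The reactant `C1CCC([C@H:8]2O[CH2:9][CH:5]=[CH:2]2)C1` is a dihydrofuran with a cyclopentyl substituent: its five-membered ring runs from C8 through the oxygen to C9, then on to C5 and C2, and back to C8. Its one carbon-carbon double bond is C2-C5, and each of these two alkene carbons bears one hydrogen. C9 is a methylene carbon next to the oxygen; it bears H9 and a second hydrogen that carries no label. C8 is the ring's one stereocentre and its sole substituted carbon. H8 and H9 stand on the two ring carbons that flank the oxygen. Two bonds break, H8-C8 and C9-H9, and one forms, H8-H9, which gives the dihydrogen molecule `[H][H]`. C8-C2 rises to a double bond, C5-C9 rises to a double bond, and C2-C5 drops to a single bond. The two carbon-oxygen bonds of the ring are single on both sides of the reaction, and the cyclopentyl group stays attached to C8 with all its bonds as drawn. The product `[cH:5]1[cH:9]o[c:8](C2CCCC2)[cH:2]1` is a furan in which C8 bears the cyclopentyl group as its one substituent and C9 keeps the hydrogen that carried no label; the stereocentre is gone. Barriers from the reactant at its lowest located minimum, in electronic energy, in the gas phase, on geometries optimised at B3LYP-D3(BJ)/def2-SVP. Between B3LYP-D3(BJ)/def2-SVP and B3LYP-D3(BJ)/def2-TZVP this step's barrier moves by +0.6 kcal/mol: from 51.2 kcal/mol to 51.8 kcal/mol. That move has a median of +0.9 kcal/mol in its class (149 steps computed alike) and runs from +0.3 kcal/mol to +1.7 kcal/mol in eight of ten: this step lies inside that span. For a next step of this class computed alike: add the class's median to the barrier at B3LYP-D3(BJ)/def2-SVP and allow for 0.8 kcal/mol: so near the sum came to the barrier at B3LYP-D3(BJ)/def2-TZVP in eight of ten or more of these steps. Held against this step: the sum, 52.1 kcal/mol, lies 0.3 kcal/mol from the barrier at B3LYP-D3(BJ)/def2-TZVP, 51.8 kcal/mol: inside the allowance.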